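On the left of the drawing stand the substrate and the furan, and on the right stands one oxygen-bridged product: `C=CCC/[CH:4]=[CH:1]/C(=O)O[C@H](CC=C(C)C)C1=CC(=O)c2c(O)ccc(O)c2C1=O.o1[cH:3][cH:5][cH:9][cH:7]1>>C=CCC[C@H:4]1[C@H:1](C(=O)O[C@H](CC=C(C)C)C2=CC(=O)c3c(O)ccc(O)c3C2=O)[C@H:7]2O[C@@H:3]1[CH:5]=[CH:9]2`. In the substrate, C1 carries the ester group and C4 carries an open chain with a terminal alkene. In the furan, the ring oxygen sits between C3 and C7. C4-C3 forms and C1-C7 forms. C4-C1, C3-C5 and C9-C7 each becomes a single bond, and C5-C9 becomes double.

As drawn, the step is a Diels-Alder reaction.

What barrier would the structures suggest? The forecaster had the structures, the changing bonds, the method and what was asked, and no number. The forecaster reasoned that furan would be a poor diene, since the reaction would sacrifice the stabilisation of its ring. It thought that a single ester group would give the alkene only limited activation. The alkyl chain on C4 should donate electron density and should hinder the approach of the furan. The forecaster thought the lost attraction between the partners would add to the cost. From all this the forecaster guessed one value for the barrier.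

Which forming bond should be the shorter? The forecaster reasoned that the ester group would polarise the alkene. C4 should then be the more electrophilic end, with the larger coefficient in the lowest empty orbital. The furan carbon C3 should attack that end, so C4-C3 should be the shorter and more advanced bond. C1-C7, at the carbon bearing the ester group, should be the longer one. The forecaster expected the alkyl chain on C4 to keep this difference moderate. It expected long forming bonds from a weakly exothermic reaction. The forecaster guessed one length for each forming bond.

How high is the barrier in the calculation?

A neural network potential named OrbMol v2 produced coordinates and energies. The potential imitates ωB97M-V/def2-TZVPD. Energies and geometries both carry a correction from a small network trained on related steps at the potential's target DFT level. The scale is gas-phase electronic energy, from the two partners' complex. This step has a -8.0 kcal/mol reaction energy, from one end of the path to the other. The calculation gives it a barrier that comes to 24.8 kcal/mol. The blind guess of 23.0 kcal/mol for the barrier proved 1.8 kcal/mol too low. The barrier starts from one conformer and arrangement of the partners, and a lower one is not ruled out.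

What do the bonds look like at the saddle point? The charges and the Wiberg bond orders were taken from GFN2-xTB. The forming bonds show a C4-C3 bond order of 0.47 at the saddle and a C1-C7 bond order of 0.28. The alkene bond of the substrate shows a C4-C1 bond order of 1.39. Around the furan ring the carbon-carbon bonds show a C3-C5 bond order of 1.27, a C5-C9 bond order of 1.55 and a C9-C7 bond order of 1.33. The furan has given up electron density at the saddle point, and the substrate has taken up electron density at the transition state.

How long are the forming bonds? For scale, the new bonds show C4-C3 at 1.56 Å at the end of the path and C1-C7 at 1.56 Å at the product end. Next comes C4-C3 at 1.97 Å in the transition structure. The guess of 2.06 Å for C4-C3 lay 0.09 Å too long. For the other forming bond, the computation finds C1-C7 measuring 2.27 Å at the saddle. The guess of 2.30 Å for C1-C7 came out 0.03 Å too long. The carbonyl group on the alkene lies under the diene (endo), and the other approach is not told here.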